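Which bonds change in the step `CC(=O)/[CH:9]=[N+:1](\C)[CH2-:4].C[CH:2]=[CH2:3]>>CC(=O)[C@@H:9]1[N:1](C)[CH2:4][C@H:2](C)[CH2:3]1`, and what does its computed barrier say for a further step of its class?

An acetyl group sits on C9 and a methyl group sits on C2, while N1, the atom between C9 and C4, carries a methyl group of its own. The step drawn here, read from left to right, is a 1,3-dipolar cycloaddition of an azomethine ylide to an alkene.

The ylide `CC(=O)/[CH:9]=[N+:1](\C)[CH2-:4]` is a chain of C9, N1 and C4: C9 holds one hydrogen and is double-bonded to N1, N1 bears the formal positive charge, and C4 is a methylene end with the formal negative charge. The alkene `C[CH:2]=[CH2:3]` is propene, in which C2 holds one hydrogen and C3 is a methylene end. C9-C3 forms at one end of the ylide, C4-C2 forms at the other, and C3-C2 and C9-N1 each drop to a single bond. The product `CC(=O)[C@@H:9]1[N:1](C)[CH2:4][C@H:2](C)[CH2:3]1` is a neutral five-membered ring of N1, C4, C2, C3 and C9. C9 and C2 are stereocentres in the drawn product, each joined to four different groups.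

Nothing was optimised in a solvent model: the gas-phase geometries are kept, and the energy in such a model is computed on them as they are; one level serves throughout, B3LYP-D3(BJ)/def2-SVP, and the energies are electronic; every barrier is taken from the separated molecules. The barrier of this step is 2.3 kcal/mol in the gas phase, 4.5 kcal/mol in a conductor-like polarizable continuum model of acetonitrile; the shift with the change of medium is +2.2 kcal/mol. In the class as counted, 112 steps, a median shift of +2.4 kcal/mol is found, and a span of +1.7 kcal/mol to +3.5 kcal/mol for eight of ten; this step belongs to those counted and lies within that span. When a further step of the class is taken up, its barrier in the gas phase plus 2.4 kcal/mol stands for the one in the conductor-like model of acetonitrile, the margin being 1.1 kcal/mol, the span's greatest distance from the median; the margin takes up the spread of the shift: how near a continuum model comes to a real solvent is another matter. On the present step 2.3 kcal/mol plus 2.4 kcal/mol comes out at 4.7 kcal/mol, beside 4.5 kcal/mol computed in the conductor-like model of acetonitrile; the two lie 0.2 kcal/mol apart, inside the margin; without the 2.4 kcal/mol of the rule the gap is 2.2 kcal/mol.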